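`F/[CH:9]=[CH:5]/[CH:1]=[CH2:4].C1CC1[CH:3]=[O:2]`

Before any barrier is quoted, it has to be clear what happens. Six atoms make up the ring in which the bonds change: C9, C5, C1 and C4 of the diene `C=C/C=C/F`, and C3 and O2 of the aldehyde `O=CC1CC1`. Written with labels, the step is `F/[CH:9]=[CH:5]/[CH:1]=[CH2:4].C1CC1[CH:3]=[O:2]>>F[C@@H:9]1[CH:5]=[CH:1][CH2:4][C@H:3](C2CC2)[O:2]1`. Two bonds form: C4-C3 is a new bond between carbon atoms, and C9-O2 closes the ring at the carbon that bears fluorine. Inside the diene, C1-C5 rises to a double bond, while C4-C1 drops to a single bond and C5-C9 drops to a single bond. In the aldehyde, C3-O2 drops to a single bond. The cyclopropyl group on C3 and the fluorine on C9 keep their places, and the saddle point has the endo shape.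

So much can be read from the drawn structures. How high is the saddle point? That question cannot be answered until it is settled what is being counted, from where, and by which method. The convention comes first: what follows is electronic energy at ωB97M-V/def2-TZVP on geometries from B3LYP-D3(BJ)/def2-SVP in the gas phase wherever nothing else is named, with each barrier counted from the separated molecules.

With that fixed, the calculation gives a 25.2 kcal/mol barrier in electronic energy above the separated molecules at ωB97M-V/def2-TZVP//B3LYP-D3(BJ)/def2-SVP in the gas phase.

Is the zero of the count a matter of taste? What does the same saddle point come to when the count starts at another place? The optimised structures then yield a 26.9 kcal/mol barrier in electronic energy above the complex of the two partners at ωB97M-V/def2-TZVP//B3LYP-D3(BJ)/def2-SVP in the gas phase.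

What does the method do to the number when the geometries stay as they are? Side by side, the barrier in electronic energy above the separated molecules in the gas phase, always with the saddle point and the minima on both sides as optimised at B3LYP-D3(BJ)/def2-SVP, comes to 20.9 kcal/mol at B3LYP-D3(BJ)/def2-SVP, 25.2 kcal/mol at M06-2X/def2-TZVP, 18.5 kcal/mol at PBE0-D3(BJ)/def2-SVP, 20.7 kcal/mol at PBE0-D3(BJ)/def2-TZVP and 25.2 kcal/mol at ωB97M-V/def2-TZVP. Each of these can be set against the level that produced the geometries. For one functional, going from B3LYP-D3(BJ)/def2-SVP to M06-2X/def2-TZVP//B3LYP-D3(BJ)/def2-SVP, in electronic energy in the gas phase, raises the barrier, counted from the separated molecules, by 4.2 kcal/mol. In the small basis, going from B3LYP-D3(BJ)/def2-SVP to PBE0-D3(BJ)/def2-SVP//B3LYP-D3(BJ)/def2-SVP, in electronic energy in the gas phase, lowers the barrier, counted from the separated molecules, by 2.4 kcal/mol. With the triple-zeta basis, going from B3LYP-D3(BJ)/def2-SVP to PBE0-D3(BJ)/def2-TZVP//B3LYP-D3(BJ)/def2-SVP, in electronic energy in the gas phase, moves the barrier, counted from the separated molecules, by 0.2 kcal/mol, which counts as about the same.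

How far apart do the two zeros lie at the geometry's own level? There, counted from the complex of the two partners the barrier in electronic energy at B3LYP-D3(BJ)/def2-SVP in the gas phase is 3.1 kcal/mol higher than counted from the separated molecules. The depth of the complex is no sharp number here: in a double-zeta basis close partners borrow each other's basis functions, and that lowers both the complex and the transition state by a few kcal/mol against the separated molecules.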